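`c1ccc([N+:8](=[CH2:4])[O-:2])cc1.FC[C:5]#[CH:3]>>FC[C:5]1=[CH:3][O:2][N:8](c2ccccc2)[CH2:4]1`

`CC[N+:8](=[CH2:4])[O-:2].FC[C:5]#[CH:3]>>CC[N:8]1[CH2:4][C:5](CF)=[CH:3][O:2]1`

The two reactions shown share their class: either one, taken from left to right as drawn, is a 1,3-dipolar cycloaddition of a nitrone to an alkyne.

The phenyl member and the ethyl member take the same alkyne and differ in one group. On the left-hand side of each stands a nitrone whose N8 carries a formal positive charge, a double bond to the methylene carbon C4 and a single bond to O2, which carries a formal negative charge. Beside it stands the alkyne, with a triple bond between C5 and C3; C5 bears the fluoromethyl group and C3 bears hydrogen. On the right-hand side of each stands one neutral molecule built around a ring of five atoms, in the sequence N8, C4, C5, C3, O2. Two bonds form: C4-C5 and O2-C3. C4-N8 drops to a single bond, and C5-C3, a triple bond on the left, is a double bond on the right. The formal charges on N8 and O2 are gone. The group that is changed is the substituent on N8: a phenyl group in the phenyl member, an ethyl group in the ethyl member. On both sides of each reaction this group is bonded directly to N8, an atom whose bonds change, and on the right-hand side it stands outside the ring.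

Right-hand side less left-hand side, taken between the separate, relaxed molecules of the two sides: that is either member's reaction energy; which member has the lower, that is the more negative, reaction energy is said only for differences above 1.0 kcal/mol; reactants and products keep the structures optimised at B3LYP-D3(BJ)/def2-SVP, at whichever level their energy is computed; neither the kind of energy nor the medium changes: each number is an electronic reaction energy in the gas phase.

For the reaction energy at B3LYP-D3(BJ)/def2-SVP the calculation returns -57.2 kcal/mol for the phenyl member and -52.8 kcal/mol for the ethyl member; the phenyl member's reaction energy is the lower of the two, by 4.4 kcal/mol.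

Taken at ωB97M-V/def2-TZVP, the reaction energy is -55.5 kcal/mol in the phenyl member's case and -53.0 kcal/mol in the ethyl member's; the difference comes to 2.5 kcal/mol, and the lower value belongs to the phenyl member.

On paper, the ethyl member's reaction forwards and the phenyl member's backwards add up to an exchange, whose energy is the ethyl member's reaction energy less the phenyl member's.

The step from B3LYP-D3(BJ)/def2-SVP to ωB97M-V/def2-TZVP changes the reaction energy of the phenyl member by +1.7 kcal/mol and that of the ethyl member by -0.2 kcal/mol: the difference goes from +4.4 kcal/mol to +2.5 kcal/mol, a change of 1.9 kcal/mol.

Within the class (293 counted pairs from 297 reactions), the median sizes are 0.9 kcal/mol for the shift of a reaction energy and 0.7 kcal/mol for the change of a difference; in eight pairs out of ten the change stays at 1.9 kcal/mol or less; a lower member can be named at B3LYP-D3(BJ)/def2-SVP in 188 pairs: at ωB97M-V/def2-TZVP the same member is lower in 174, the other in none, and the call is too close in 14; this pair was itself counted.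

Looking ahead to the next pair of this class, carry the difference at B3LYP-D3(BJ)/def2-SVP over unchanged; eight times out of ten the difference at ωB97M-V/def2-TZVP lies within 1.9 kcal/mol of that; in 174 of the 188 ranked pairs the lower member stays the same; single reaction energies are shifted more, but less than twice as much: 0.9 kcal/mol against 0.7 kcal/mol in the median; whether either level is right in itself, these counts do not say.

In this pair the difference changes by 1.9 kcal/mol, within the rule's 1.9 kcal/mol; the ranking is the same both times: the phenyl member lies lower at B3LYP-D3(BJ)/def2-SVP and at ωB97M-V/def2-TZVP.

How often such an estimate holds was counted on some computed cases of the class; for further cases it may hold less often.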